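`C[C:1]#[C:4][CH2:3][O:8][S@:7](=O)C1OCCO1`

The question: for the step drawn below, follow the bonds that change from the reactant end of the path to the product end, and state how high the barrier stands.

The answer starts with the ring of five atoms in which the bonds change: C1, C4, C3, O8 and S7. The step as drawn is `C[C:1]#[C:4][CH2:3][O:8][S@:7](=O)C1OCCO1>>C[C:1](=[C:4]=[CH2:3])[S:7](=O)(C1OCCO1)=[O:8]`. The step drawn here, read from left to right, is a [2,3] rearrangement of a propargyl sulfinate to an allenyl sulfone.

In the reactant, `C[C:1]#[C:4][CH2:3][O:8][S@:7](=O)C1OCCO1`, the methyl group stands on C1, C1 and C4 are joined by a triple bond, C4 is bonded to the methylene carbon C3, C3 to O8, and O8 to S7. S7 also carries a doubly bonded oxygen and a ring carbon. That ring is drawn with five members, two of them oxygen. In the product, `C[C:1](=[C:4]=[CH2:3])[S:7](=O)(C1OCCO1)=[O:8]`, S7 is bonded to C1, and C1, C4 and C3 form a chain of two double bonds with a methylene end. One new bond is needed and one old bond must go: C1-S7 forms and C3-O8 breaks. C1-C4 drops to a double bond, C4-C3 rises to a double bond, and O8-S7 rises to a double bond. In the product S7 carries two doubly bonded oxygens, O8 being one of them.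

What remains open is the height of the climb and the place of the transition state on the way. For what comes next, unless something else is named, an energy here is an electronic energy at B3LYP-D3(BJ)/def2-SVP in the gas phase and a barrier is counted from the minimum at the reactant end of the path, and by bond order is meant the Wiberg bond order in the IAO basis.

Where does the transition state lie? The transition state lies at 36% of the stretch of the path in which the bonds change. The bonds to read there are C1-S7 and C3-O8. At 36% of the stretch of the path in which the bonds change, the electronic energy at B3LYP-D3(BJ)/def2-SVP in the gas phase is 32.5 kcal/mol above the minimum at the reactant end of the path, with C1-S7 at 2.36 Å (bond order 0.27), C3-O8 at 1.96 Å (0.42). The step has a 32.5 kcal/mol barrier above the minimum at the reactant end of the path, in electronic energy at B3LYP-D3(BJ)/def2-SVP in the gas phase. Beside it stands a 33.2 kcal/mol barrier above the minimum at the reactant end of the path, in electronic energy at ωB97M-V/def2-TZVP//B3LYP-D3(BJ)/def2-SVP in the gas phase.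

How far have the bond changes come at the transition state? Judged by how far the bond changes have come at the transition state, 46% on average (under 40% early, over 60% late), the transition state is central; the per cent of the stretch says where it lies on the way, which is another measure. Along the path the bonds change in one stage.

What lengths do C1-S7 and C3-O8 have further along? At 76% of the stretch of the path in which the bonds change, the electronic energy at B3LYP-D3(BJ)/def2-SVP in the gas phase is 20.9 kcal/mol above the minimum at the reactant end of the path, with C1-S7 at 2.04 Å (bond order 0.57), C3-O8 at 2.46 Å (0.07). The point at 76% of that stretch is not the path's end: its energy stands 21.8 kcal/mol above the minimum at the product end of the path. The calculation gives a -0.9 kcal/mol reaction energy between the minima at the two ends of the path, in electronic energy at B3LYP-D3(BJ)/def2-SVP in the gas phase. The def2-SVP basis is too small for the bonds of oxidised sulfur. With the geometries unchanged, a better level, ωB97M-V/def2-TZVP, gives this step a reaction energy of -11.8 kcal/mol.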